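`CC(C)(C)[C@:8]1(C)[CH:7]=[CH:2][O:9]1>>CC(C)(C)/[C:8](C)=[CH:7]/[CH:2]=[O:9]`

`CC(C)C[C@@:8]1(C)[CH:7]=[CH:2][O:9]1>>CC(C)C/[C:8](C)=[CH:7]/[CH:2]=[O:9]`

The pair shown is made of two reactions of a single class: each time, from left to right as drawn, a four-electron ring opening of a 2H-oxete.

Common to the tert-butyl member and the isobutyl member is the left-hand skeleton: a four-membered ring of three carbon atoms and one oxygen atom, with one carbon-carbon double bond inside it. Its atoms are C8, C7, C2 and O9, and C8 is the saturated ring carbon, bonded to both O9 and C7. The right-hand side of each reaction is an open-chain unsaturated aldehyde, in which O9 is bonded to C2 alone. The bond changes are the same in both members: O9-C8 breaks, so the ring is gone; C7-C8 rises to a double bond; O9-C2 rises to a double bond; C2-C7 drops to a single bond. The one changed group stands on C8, an atom whose bonds change, on each side of each reaction: a tert-butyl group in the tert-butyl member, bonded through its quaternary carbon, and an isobutyl group in the isobutyl member, bonded through its methylene carbon.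

Gas phase and electronic energy are common to the four reaction energies; two reaction energies within 1.0 kcal/mol of each other are too close to call; otherwise the more negative one is named as the lower; right-hand side less left-hand side, taken between the reactant and the product, each at its lowest located minimum: that is either member's reaction energy; structures are not part of the comparison: reactants and products are those optimised at B3LYP-D3(BJ)/def2-SVP for both levels. At B3LYP/def2-SVP, -26.3 kcal/mol is computed as the reaction energy of the tert-butyl member, -27.8 kcal/mol as that of the isobutyl member, so that the isobutyl member lies 1.5 kcal/mol lower. At B3LYP-D3(BJ)/def2-SVP the reaction energy of the tert-butyl member is -25.8 kcal/mol and that of the isobutyl member -27.9 kcal/mol; the isobutyl member's reaction energy is the lower of the two, by 2.1 kcal/mol. Run the isobutyl member's reaction forwards and the tert-butyl member's backwards, on paper: the energy of that exchange is the isobutyl member's reaction energy less the tert-butyl member's. The step from B3LYP/def2-SVP to B3LYP-D3(BJ)/def2-SVP changes the reaction energy of the tert-butyl member by +0.5 kcal/mol and that of the isobutyl member by -0.1 kcal/mol; that takes the difference from -1.5 kcal/mol to -2.1 kcal/mol: a change of 0.6 kcal/mol. For this class the count runs over 367 pairs, which draw on 263 reactions: signs aside, the median is 0.6 kcal/mol for a reaction energy's shift and 0.3 kcal/mol for a difference's change, and 0.6 kcal/mol bounds the change in eight pairs out of ten; for the 309 pairs that can be ranked at B3LYP/def2-SVP, the ranking at B3LYP-D3(BJ)/def2-SVP is the same in 296, reversed in none and too close to call in 13; this pair is one of the pairs counted for the class. On a further pair from this class, carry the difference at B3LYP/def2-SVP over unchanged; eight times out of ten the difference at B3LYP-D3(BJ)/def2-SVP lies within 0.6 kcal/mol of that; the lower member stays the lower in 296 of 309 pairs that can be ranked; single reaction energies are shifted at least twice as much, 0.6 kcal/mol against 0.3 kcal/mol in the median; what is measured is the change of level, not the error of either level. In this pair the difference changes by 0.6 kcal/mol, within the rule's 0.6 kcal/mol; and the isobutyl member keeps the lower reaction energy from B3LYP/def2-SVP to B3LYP-D3(BJ)/def2-SVP.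

How often such an estimate holds was counted on some computed cases of the class; for further cases it may hold less often.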